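`C[C:5](=[O:6])[C:2](CC#N)=[C:10]=[O:8].FC(F)(F)[CH:9]=[O:4]>>C[C:5]1=[C:2](CC#N)[C:10](=[O:8])[O:4][C@@H:9](C(F)(F)F)[O:6]1`

`C[C:5](=[O:6])[C:2](CC#N)=[C:10]=[O:8].[CH2:9]=[O:4]>>C[C:5]1=[C:2](CC#N)[C:10](=[O:8])[O:4][CH2:9][O:6]1`

The two reactions shown share their class: either one, taken from left to right as drawn, is a [4+2] cycloaddition of an alpha-oxoketene with a carbonyl compound to a 1,3-dioxin-4-one.

One group changes and nothing else: on C9 the trifluoromethyl member has a trifluoromethyl group where the hydrogen member has a hydrogen. Left-hand side, both members: two separate molecules. One is the same alpha-oxoketene in each. C5 carries a methyl group and a double bond to O6, and is bonded to C2; C2 carries a cyanomethyl group and a double bond to C10; C10 has a double bond to O8. The other molecule is the carbonyl partner, with C9 double-bonded to O4. C9 bears one hydrogen and the trifluoromethyl group in the trifluoromethyl member, two hydrogens in the hydrogen member. Right-hand side, both members: one molecule with a six-membered ring holding two oxygens. Ring order: C5, C2, C10, O4, C9, O6, back to C5. New on the right: O6-C9 forms and C10-O4 forms, and these two bonds join the partners. In the same drawing, O6-C5 drops to a single bond, C2-C10 drops to a single bond, C9-O4 drops to a single bond, and C5-C2 rises to a double bond. Where the changed group sits: directly on C9, an atom whose bonds change, on both sides. On the right, C9 is the ring carbon between O4 and O6. In the trifluoromethyl member's product C9 is a stereocentre, drawn with one configuration; in the hydrogen member's product it carries two hydrogens.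

Lower means more negative or less positive, and a lower member is named only where the two differ by more than 1.0 kcal/mol; right-hand side less left-hand side, taken between the separate, relaxed molecules of the two sides: that is either member's reaction energy; the structures of reactants and products were optimised once, at B3LYP-D3(BJ)/def2-SVP, and both levels use them; what is compared throughout is the electronic reaction energy in the gas phase.

The trifluoromethyl member has a reaction energy of -30.9 kcal/mol at B3LYP/def2-SVP, the hydrogen member one of -34.4 kcal/mol; the two differ by 3.5 kcal/mol, with the hydrogen member the lower.

At B3LYP-D3(BJ)/def2-SVP the reaction energy of the trifluoromethyl member is -37.5 kcal/mol and that of the hydrogen member -39.1 kcal/mol: the hydrogen member is lower in reaction energy by 1.6 kcal/mol.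

On paper, the hydrogen member's reaction forwards and the trifluoromethyl member's backwards add up to an exchange, whose energy is the hydrogen member's reaction energy less the trifluoromethyl member's.

From B3LYP/def2-SVP to B3LYP-D3(BJ)/def2-SVP, -6.6 kcal/mol is the shift of the trifluoromethyl member's reaction energy and -4.7 kcal/mol that of the hydrogen member's; with its sign, the difference is -3.5 kcal/mol before and -1.6 kcal/mol after the change, 1.9 kcal/mol apart.

For 828 counted pairs from 470 reactions of the class, the median shift of a reaction energy is 5.6 kcal/mol in size, the median change of a difference 0.5 kcal/mol; eight in ten differences change by 1.1 kcal/mol or less; of 572 pairs with a lower member at B3LYP/def2-SVP, that member is still the lower at B3LYP-D3(BJ)/def2-SVP in 503, the other one in 1, and the call is too close in 68; this pair was itself counted for the class.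

For one more pair from the class, no correction is applied: the difference at B3LYP/def2-SVP is taken over at B3LYP-D3(BJ)/def2-SVP, and eight times out of ten that misses by 1.1 kcal/mol or less; the ranking is kept in 503 of 572 ranked pairs; a difference changes by 0.5 kcal/mol in the median, a reaction energy on its own shifts by 5.6 kcal/mol: at least twice as much; whether either level is right in itself, these counts do not say.

In this pair the difference changes by 1.9 kcal/mol, outside the rule's 1.1 kcal/mol; at B3LYP/def2-SVP as at B3LYP-D3(BJ)/def2-SVP, the lower reaction energy belongs to the hydrogen member.

How often such an estimate holds was counted on some computed cases of the class; for further cases it may hold less often.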